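`Br[C:1]#[N+:4][O-:5].O=C[C:6](Cl)=[CH2:2]`

Five atoms carry the change in this step: C1, N4 and O5 of `Br[C:1]#[N+:4][O-:5]`, and C2 and C6 of `O=C[C:6](Cl)=[CH2:2]`. At the saddle point these reacting atoms form a ring of five, and the aldehyde carbonyl group is s-cis to the reacting C2-C6 double bond. The drawn structures tell what has to happen. In the bromine-bearing reactant, C1 is bonded to N4, and N4, with a formal positive charge, is bonded to O5, which has a formal negative charge. In the other reactant, C2 is a methylene end, while C6 bears the chlorine atom and the aldehyde group. Two bonds form: C1-C2 forms between the bromine-bearing carbon and the methylene end, and O5-C6 forms between the oxygen and the chlorine-bearing carbon. Within the ring, C1-N4 drops to a double bond and C2-C6 drops to a single bond. The product `O=C[C@@:6]1(Cl)[O:5][N:4]=[C:1](Br)[CH2:2]1` is neutral in every atom as drawn, with C6 now a stereocentre that holds oxygen, chlorine, the aldehyde group and C2.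

The saddle point and the minima on both sides were optimised at B3LYP-D3(BJ)/def2-SVP in the gas phase; every other level treated below is a single point on those geometries. Two questions are open for a review of this case. How high is the barrier at each of the levels applied? And how high does the reaction energy come out at each of them?

A convention comes before any energy: barriers are counted from the separated molecules; unless something else is named they are given in electronic energy, in the gas phase, at B3LYP-D3(BJ)/def2-SVP. With the geometry's own level as the starting entry, the barrier in electronic energy above the separated molecules in the gas phase, always with the saddle point and the minima on both sides as optimised at B3LYP-D3(BJ)/def2-SVP, comes to 2.3 kcal/mol at B3LYP-D3(BJ)/def2-SVP, 4.3 kcal/mol at B3LYP-D3(BJ)/def2-TZVP, 10.3 kcal/mol at M06-2X/def2-TZVP and 7.5 kcal/mol at ωB97X-D/def2-SVP.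

The reaction energies are taken in the same order of levels. The geometry's own level yields a -49.6 kcal/mol reaction energy in electronic energy between the separate, relaxed molecules of the two sides at B3LYP-D3(BJ)/def2-SVP in the gas phase. With the other basis set and the same name of functional, the calculation finds a -47.0 kcal/mol reaction energy in electronic energy between the separate, relaxed molecules of the two sides at B3LYP-D3(BJ)/def2-TZVP//B3LYP-D3(BJ)/def2-SVP in the gas phase. Next stands a -53.0 kcal/mol reaction energy in electronic energy between the separate, relaxed molecules of the two sides at M06-2X/def2-TZVP//B3LYP-D3(BJ)/def2-SVP in the gas phase. The fourth entry is a -54.6 kcal/mol reaction energy in electronic energy between the separate, relaxed molecules of the two sides at ωB97X-D/def2-SVP//B3LYP-D3(BJ)/def2-SVP in the gas phase.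

What remains is the distance of each barrier from that of the geometry's own level, a matter of these levels and this one saddle point only. For the second level of the series, set against B3LYP-D3(BJ)/def2-SVP, B3LYP-D3(BJ)/def2-TZVP//B3LYP-D3(BJ)/def2-SVP raises the barrier, counted from the separated molecules, by 2.0 kcal/mol, both in electronic energy in the gas phase. For the third, set against B3LYP-D3(BJ)/def2-SVP, M06-2X/def2-TZVP//B3LYP-D3(BJ)/def2-SVP raises the barrier, counted from the separated molecules, by 8.0 kcal/mol, both in electronic energy in the gas phase. For the fourth, set against B3LYP-D3(BJ)/def2-SVP, ωB97X-D/def2-SVP//B3LYP-D3(BJ)/def2-SVP raises the barrier, counted from the separated molecules, by 5.2 kcal/mol, both in electronic energy in the gas phase.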